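Question: for the cycloaddition `C[Si](C)(C)[N:2]=[N+:6]=[N-:3].C[C:7](C#N)=[CH2:1]>>C[Si](C)(C)[N:2]1[N:6]=[N:3][C@@:7](C)(C#N)[CH2:1]1`, what does "the barrier" mean, and which numbers can stand for one and the same saddle point?

The azide `C[Si](C)(C)[N:2]=[N+:6]=[N-:3]` carries a trimethylsilyl group on N2, with N6 in the middle and N3 at the free end. The alkene `[CH2:1]=[C:7](C)C#N` has an unsubstituted methylene end, C1, while C7 bears a methyl group and a cyano group. Two bonds form, N2-C1 and N3-C7, and the reacting atoms form a ring of five atoms at the transition state. In the drawn structures C1-C7 and N2-N6 each drop to a single bond, and the product `C[C@]1(C#N)CN([Si](C)(C)C)N=N1` holds the silyl group on the ring nitrogen next to the methylene carbon. How high is the saddle point, in which kind of energy, and counted from where?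

A convention comes before any value: the level is ωB97M-V/def2-TZVP//B3LYP-D3(BJ)/def2-SVP in the gas phase and the energies are given in electronic energy, unless something else is named; a barrier is counted from the separated molecules. For the bare climb the calculation finds a barrier of 21.9 kcal/mol in electronic energy above the separated molecules at ωB97M-V/def2-TZVP//B3LYP-D3(BJ)/def2-SVP in the gas phase.

Now the kind of energy is changed while the starting point is kept. With the vibrational ground level included, the same saddle point has a barrier of 22.8 kcal/mol in electronic energy with zero-point energy above the separated molecules at ωB97M-V/def2-TZVP//B3LYP-D3(BJ)/def2-SVP in the gas phase. The thermal terms come next, and the result is a barrier of 22.3 kcal/mol in enthalpy above the separated molecules at ωB97M-V/def2-TZVP//B3LYP-D3(BJ)/def2-SVP in the gas phase. What happens on the way to the free energy? At the level of the geometry, going from electronic energy to free energy (harmonic, 1 atm) at B3LYP-D3(BJ)/def2-SVP in the gas phase raises the barrier, counted from the separated molecules, by 13.3 kcal/mol. The corresponding value is a barrier of 35.2 kcal/mol in free energy (harmonic, 1 atm) above the separated molecules at ωB97M-V/def2-TZVP//B3LYP-D3(BJ)/def2-SVP in the gas phase. With the other treatment of the soft vibrations the computed value is a barrier of 36.1 kcal/mol in free energy (low modes after Grimme, 1 atm) above the separated molecules at ωB97M-V/def2-TZVP//B3LYP-D3(BJ)/def2-SVP in the gas phase.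

The standard state is the agreed reference concentration or pressure at which every species is taken when a free energy is quoted, and for dissolved species it is a concentration of one mole per litre. With the harmonic treatment, referring the two partners to that concentration leads to a barrier of 33.3 kcal/mol in free energy (harmonic, 1 M) above the separated molecules at ωB97M-V/def2-TZVP//B3LYP-D3(BJ)/def2-SVP in the gas phase.

The remaining question is the starting point of the count. From where else can the climb be counted when two molecules meet on the way to the saddle point? With the second starting point the climb is a barrier of 27.9 kcal/mol in electronic energy above the complex of the two partners at ωB97M-V/def2-TZVP//B3LYP-D3(BJ)/def2-SVP in the gas phase. In free energy the same zero yields a barrier of 29.3 kcal/mol in free energy (harmonic, 1 M) above the complex of the two partners at ωB97M-V/def2-TZVP//B3LYP-D3(BJ)/def2-SVP in the gas phase. How far apart do the two zeros lie at the level of the geometry itself? There, counted from the complex of the two partners the barrier in electronic energy at B3LYP-D3(BJ)/def2-SVP in the gas phase is 8.6 kcal/mol higher than counted from the separated molecules. Keep basis-set superposition in mind: with a double-zeta basis, partners that sit close use each other's basis functions, so the complex and the saddle point both come out a few kcal/mol too low relative to the separated molecules.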